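The bonds that have to go in `CC1=[CH:3][C@@H:7]2[N:6]=[N:4][C@@:5]1(C)[N:2]=[N:9]2>>Cc1[c:5](C)[n:4][n:6][cH:7][cH:3]1.[N:9]#[N:2]` are C5-N2 and N9-C7, and no new link between atoms has to be made. The step drawn here, read from left to right, is a retro-Diels-Alder loss of dinitrogen from the bicyclic adduct of an azine and an alkyne.

The starting material, `CC1=[CH:3][C@H:7]2[N:9]=[N:2][C@:5]1(C)[N:4]=[N:6]2`, is a cage with two bridgehead carbons, C5 and C7, joined by three bridges of two atoms each. One bridge is N6 and N4, double-bonded to each other. A second is N2 and N9, also double-bonded. The third is C3, which carries a hydrogen, and a ring carbon that carries a methyl group, with a carbon-carbon double bond between them. Any two of these bridges make a six-membered ring with the bridgeheads. C5 carries a methyl group and is bonded to N4, N2 and the methyl-bearing ring carbon. C7 carries a hydrogen and is bonded to N6, N9 and C3.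

When C5-N2 and N9-C7 break, the N2 and N9 bridge leaves the cage as dinitrogen, `[N:9]#[N:2]`, and N2-N9 rises to a triple bond. The other product is the pyridazine `Cc1[cH:3][cH:7][n:6][n:4][c:5]1C`, a single six-membered ring in which C5-N4, C7-N6 and C7-C3 gain double-bond character and N6-N4 loses it. C5 now bears its methyl group and C7 its hydrogen as ring atoms with three neighbours each.

In this class one molecule passes through the saddle point; its barriers here are measured from the reactant at its lowest located minimum, at B3LYP-D3(BJ)/def2-SVP, on that level's own geometries and harmonic frequencies, the gas ideal at 1 atm, 298.15 K. The Gibbs free energy of activation is the electronic barrier plus the changes in zero-point energy and thermal enthalpy, plus the entropy term, which is minus the temperature times the change in entropy. -0.7 kcal/mol: that is the correction of this step, whose barrier is 1.0 kcal/mol in electronic energy and 0.3 kcal/mol in free energy. Four in five of 53 counted steps of the class show a correction from -1.0 kcal/mol to -0.7 kcal/mol, median -0.8 kcal/mol; this step's correction lies at the upper end of that range. Taking 0.8 kcal/mol off the electronic barrier of each of these steps gave the one in free energy to within 0.2 kcal/mol in at least four cases in five: the margin to keep. 1.0 kcal/mol less 0.8 kcal/mol leaves 0.2 kcal/mol; computed: 0.3 kcal/mol; the gap, 0.1 kcal/mol, lies inside the margin.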